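`FC(F)(F)c1ccc([C:5]#[N+:9][CH2-:3])cc1.N#CC[N:7]=[CH2:1]`

One position changes in this series: the group on C5. Four groups go there, 4-(trifluoromethyl)phenyl, isopropyl, 3-methoxyphenyl and 3-(trifluoromethyl)phenyl, and the rest of the reaction stays as it is. I like to see the drawing ahead of any number. Here is the 4-(trifluoromethyl)phenyl member as written: `FC(F)(F)c1ccc([C:5]#[N+:9][CH2-:3])cc1.N#CC[N:7]=[CH2:1]>>N#CC[N:7]1[CH2:3][N:9]=[C:5](c2ccc(C(F)(F)F)cc2)[CH2:1]1`.

Take the partners one at a time. The one that carries the varied group is `[CH2-:3][N+:9]#[C:5]c1ccc(C(F)(F)F)cc1`, a chain of three atoms, C5, N9 and C3. C5 is triple-bonded to N9, N9 carries a formal plus charge, and C3 is a methylene end with a formal minus charge. The other partner is `[CH2:1]=[N:7]CC#N`, the same molecule in all four members, with a double bond between C1 and N7 and a cyanomethyl group on N7.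

Two bonds form in every member, C5-C1 and C3-N7. C1-N7 drops to a single bond, and C5-N9 drops to a double bond. N9 stays bonded to both C5 and C3 and ends up between them, C3 ends up between N9 and N7, and C1 ends up between C5 and N7. The product, `N#CCN1CN=C(c2ccc(C(F)(F)F)cc2)C1`, holds a five-membered ring with two nitrogens in it, one in a carbon-nitrogen double bond and the other carrying the cyanomethyl group.

The group that changes stands directly on C5, one of the atoms that takes up a new bond. Sorting the members as drawn gives two kinds. In the isopropyl member C5 is joined to a saturated carbon bearing two methyl groups. In the other three C5 is joined to a carbon of a benzene ring. Those three divide again by what hangs on the ring and where. The 3-methoxyphenyl and 3-(trifluoromethyl)phenyl members have their group at the same ring place, with one ring carbon between it and the carbon joined to C5. The 4-(trifluoromethyl)phenyl member has its group straight across the ring from that carbon. The two members with a trifluoromethyl group differ in that place alone.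

Two questions are open. How high is the barrier for each group? And which other quantity changes from member to member along with it?

What follows is electronic energy at ωB97M-V/def2-TZVP on geometries from B3LYP-D3(BJ)/def2-SVP in the gas phase, with each barrier counted from the complex of the two partners, wherever nothing else is named. Setting the saturated group beside one of the ring groups, the barrier in electronic energy above the complex of the two partners at ωB97M-V/def2-TZVP//B3LYP-D3(BJ)/def2-SVP in the gas phase for the isopropyl member, 5.1 kcal/mol, is lower than that for the 4-(trifluoromethyl)phenyl member, 10.4 kcal/mol. The two remaining members come next: the barrier in electronic energy above the complex of the two partners at ωB97M-V/def2-TZVP//B3LYP-D3(BJ)/def2-SVP in the gas phase for the 3-methoxyphenyl member, 9.4 kcal/mol, and that for the 3-(trifluoromethyl)phenyl member, 8.6 kcal/mol, are about the same. The group of four spans a range of 5.3 kcal/mol between the lowest and the highest value of the barrier in electronic energy above the complex of the two partners at ωB97M-V/def2-TZVP//B3LYP-D3(BJ)/def2-SVP in the gas phase in the series.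

Next come the two new bonds themselves, and by bond order is meant the Wiberg bond order in the IAO basis, at B3LYP-D3(BJ)/def2-SVP. How far have they come at the transition state? The optimised structure with the saturated group has 2.22 Å for C5-C1 and 2.59 Å for C3-N7 at the transition state of the isopropyl member. In that structure, C5-C1 has made 30% of its change in bond order, and C3-N7 has made 17% of its change in bond order. Does moving to a ring on C5 show up here? The optimised structure with the trifluoromethyl group across the ring has 2.18 Å for C5-C1 and 2.51 Å for C3-N7 at the transition state of the 4-(trifluoromethyl)phenyl member. In that structure, C5-C1 has made 33% of its change in bond order, and C3-N7 has made 21% of its change in bond order. The two groups at the shared ring place give 2.19 Å for C5-C1 and 2.55 Å for C3-N7 at the transition state of the 3-methoxyphenyl member, and 2.20 Å for C5-C1 and 2.52 Å for C3-N7 at the transition state of the 3-(trifluoromethyl)phenyl member. For the position on the path, the transition state is early in all four members.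

Now the whole step, from one end of the path to the other. In rising order of the reaction energy in electronic energy between the minima at the two ends of the path at ωB97M-V/def2-TZVP//B3LYP-D3(BJ)/def2-SVP in the gas phase: the isopropyl member, -65.8 kcal/mol; the 3-(trifluoromethyl)phenyl member, -64.5 kcal/mol; the 4-(trifluoromethyl)phenyl member, -62.7 kcal/mol, and the 3-methoxyphenyl member, -62.4 kcal/mol, about the same.

Does the reaction energy go along with the barrier here?

Among the four members, in every pair that differs in both, the lower barrier in electronic energy above the complex of the two partners at ωB97M-V/def2-TZVP//B3LYP-D3(BJ)/def2-SVP in the gas phase goes with the lower reaction energy between the minima at the two ends of the path.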